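On seeing `CC[C:4]#[N+:1][O-:7].CCOC(=O)[C:8]#[CH:3]>>CCOC(=O)[c:8]1[c:4](CC)[n:1][o:7][cH:3]1`, the forecaster thought of a dipole adding across a triple bond. As drawn, from left to right, this step is a 1,3-dipolar cycloaddition of a nitrile oxide to an alkyne. Partner A is `CC[C:4]#[N+:1][O-:7]`, which bears N1, C4 and O7, and partner B is `[CH:3]#[C:8]C(=O)OCC`, which bears C3 and C8. Partner A has a triple bond between C4 and N1, with a formal positive charge on N1 and a formal negative charge on O7, and its ethyl group stands on C4. Partner B has a triple bond between C8 and C3, and its ester group stands on C8, while C3 carries a hydrogen. The product holds a five-membered ring. In that ring N1 stands between C4 and O7, and the ester group and the ethyl group sit on neighbouring carbons, C8 and C4. Two bonds form, C4-C8 and O7-C3.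

The forecaster reasoned that the ester group would polarize the alkyne and make the terminal carbon C3 the more electron-poor site. It mistook C4 for the more nucleophilic end of the dipole, which in a nitrile oxide is the oxygen, O7. From that mistaken premise, the forecaster judged that pairing C4 with the internal carbon C8 would give a somewhat worse electronic match than the alternative orientation. It concluded that the barrier would stand somewhat above that of the best such cycloaddition. The forecaster assumed that this step would release energy, so the transition state should sit early. Both forming bonds should then be long, and the alkyne should be only slightly bent. The forecaster expected C4-C8 to carry the main orbital overlap between the dipole carbon and the alkyne. It expected C4-C8 to be somewhat shorter for that reason, and it pictured O7-C3 as the softer, less developed contact.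

The optimised saddle point carries a single imaginary frequency of 423i cm-1. Across the new carbon-carbon contact the structure shows a C4-C8 distance of 2.28 Å at the transition state; the forecast of 2.18 Å for C4-C8 is 0.10 Å shorter than the calculated value and counts as a hit. The oxygen end of the ring shows an O7-C3 distance of 2.19 Å. The forecast of 2.35 Å for O7-C3 is 0.16 Å longer than the calculated value. The guess that C4-C8 would be shorter than O7-C3 does not hold. Both contacts take part in the motion across the saddle point: of the stretching of the two forming bonds in the imaginary mode, C4-C8 makes up 61%. The finished ring has a C4-C8 distance of 1.44 Å at the product end of the path and an O7-C3 distance of 1.33 Å.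

For the electronic side of the bonding, bond orders are Wiberg bond orders in the IAO basis and charges are IAO charges, at B3LYP-D3(BJ)/def2-SVP. The two forming bonds appear as C4-C8 with a bond order of 0.23 at the transition state and O7-C3 with a bond order of 0.25. Beside them stand N1-O7 with a bond order of 1.39, C4-N1 with a bond order of 2.17 and C8-C3 with a bond order of 2.55. On average the two forming bonds stand at 20% of their change in bond order. O7-C3 and C4-C8 are about equally far along at the transition state, with a synchronicity of 0.98 at the transition state. The blind forecast that the transition state would be early holds: this is an early transition state. Along the path the bonds change in one stage. Between the two molecules, partner A has given up 0.07 e of charge at the transition state, and partner B has taken up 0.07 e of charge at the transition state.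

Energy is the remaining question. Energies are given in electronic energy at ωB97M-V/def2-TZVP//B3LYP-D3(BJ)/def2-SVP in the gas phase and a barrier is counted from the separated molecules, unless something else is named. The calculation assigns the whole step a -91.3 kcal/mol reaction energy at ωB97M-V/def2-TZVP//B3LYP-D3(BJ)/def2-SVP in the gas phase, in electronic energy, between the separate, relaxed molecules of the two sides. In the calculation the path to the saddle point has a barrier of 10.1 kcal/mol at ωB97M-V/def2-TZVP//B3LYP-D3(BJ)/def2-SVP in the gas phase, in electronic energy, above the separated molecules. The blind forecast of 15.0 kcal/mol for the barrier in electronic energy above the separated molecules at ωB97M-V/def2-TZVP//B3LYP-D3(BJ)/def2-SVP in the gas phase lies 4.9 kcal/mol over the calculated value.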